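Start with the groups as drawn in `CC(C)(C)/[C:7]([CH:8]=[CH2:5])=[CH:3]/[C:1](C)=[C:2]=O>>CC(C)(C)[C:7]1=[CH:8][CH2:5][C:2](=O)[C:1](C)=[CH:3]1`. A tert-butyl group sits on C7, a methyl group sits on C1, and an oxygen sits on C2. The step drawn here, read from left to right, is a six-electron ring closure of a dienylketene to a cyclohexa-2,4-dienone.

What does the reactant `[CH2:5]=[CH:8]/[C:7](=[CH:3]\[C:1](C)=[C:2]=O)C(C)(C)C` hold? It is one open chain of six carbons, running C5, C8, C7, C3, C1, C2. C5 is a methylene end, joined to C8 by a double bond. C8 bears one hydrogen and a single bond to C7. C7 bears the tert-butyl group and a double bond to C3. C3 bears one hydrogen and a single bond to C1. C1 bears the methyl group and a double bond to C2, and C2 is the ketene carbon, with its double bond to oxygen.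

Which bonds change? You can read them off by comparing the two sides. C2-C5 forms and joins the two ends of the chain, and no bond breaks. C8-C5 drops to a single bond, C3-C7 drops to a single bond, and C2-C1 drops to a single bond. C7-C8 rises to a double bond, and C1-C3 rises to a double bond.

And the hydrogens? None moves: C3 and C8 each keep one, and C5 keeps its two. The product `C[C:1]1=[CH:3][C:7](C(C)(C)C)=[CH:8][CH2:5][C:2]1=O` has a new six-membered carbon ring, in which C2 is a ketone carbon bonded to the methylene carbon C5. The tert-butyl group and the methyl group now stand on ring carbons.

Gas phase, electronic energies, barriers from the reactant at its lowest located minimum; the geometries come from B3LYP-D3(BJ)/def2-SVP. At B3LYP-D3(BJ)/def2-SVP this step's barrier is 6.4 kcal/mol, at ωB97M-V/def2-TZVP 10.2 kcal/mol: a move by +3.8 kcal/mol. The class's own record, 83 steps computed alike: a median move of +2.8 kcal/mol, eight of ten from +2.2 kcal/mol to +3.4 kcal/mol: this step lies over the upper end of that span. The barrier at B3LYP-D3(BJ)/def2-SVP with the class's median added came within 0.6 kcal/mol of the barrier at ωB97M-V/def2-TZVP in eight of ten or more of these steps: allow for as much on a next step of the class. For this step the sum is 9.2 kcal/mol and the barrier at ωB97M-V/def2-TZVP 10.2 kcal/mol: 1.0 kcal/mol apart, outside the allowance; with nothing added the two barriers lie 3.8 kcal/mol apart; this step is one of the 83 steps counted.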